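The question is which bonds change in `Fc1cccc([C:2]#[N+:6][S-:4])c1.CS[CH:9]=[CH2:7]>>CS[C@@H:9]1[C:2](c2cccc(F)c2)=[N:6][S:4][CH2:7]1` and how high the barrier of this step stands.

Two bonds have to be made, C2-C9 and S4-C7, and no bond has to break outright. Two multiple bonds give up order in the same step: C2-N6 drops to a double bond and C9-C7 drops to a single bond.

The structures show where these changes come from. The partner `Fc1cccc([C:2]#[N+:6][S-:4])c1` is a chain of three atoms, C2, N6 and S4. C2 is triply bonded to N6, N6 carries a formal plus charge, and S4 carries a formal minus charge. C2 also bears a phenyl ring with a fluorine meta to its link to C2. The partner `[CH2:7]=[CH:9]SC` is an alkene with two carbons. C9 bears the methylthio group and a hydrogen, and C7 is the methylene end. The sulfur of the methylthio group keeps its two bonds on both sides of the reaction, and the same holds for the fluorinated ring, which stays a substituent on C2.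

The labels fix the orientation of the addition: the carbon end of the chain joins C9, and the sulfur end of the chain joins C7. Counting round the product `CS[C@H:9]1[CH2:7][S:4][N:6]=[C:2]1c1cccc(F)c1` gives a five-membered ring of C9, C2, N6, S4 and C7, with three carbons, one nitrogen and one sulfur. The chain supplies three of these ring atoms and the alkene supplies two. In the product, C2 carries the fluorinated ring and a double bond to N6, and N6 stays singly bonded to S4. The formal charges on N6 and S4 are gone. C7 is a ring methylene bonded to S4, and C9 is a stereocentre that bears the methylthio group.

How high is the saddle point on the way to this ring?

Energies are electronic, at B3LYP-D3(BJ)/def2-SVP; the barrier is counted from the complex of the two partners; each number in a solvent rests on single points at the gas-phase geometries and is set against the gas phase; 0.5 kcal/mol or less counts as about the same. For this step the calculation finds a barrier of 15.2 kcal/mol in the gas phase. With the conductor-like model, acetonitrile raises the barrier by 1.4 kcal/mol; toluene raises it by 0.7 kcal/mol. With SMD, acetonitrile raises the barrier by 1.5 kcal/mol; toluene raises it by 1.1 kcal/mol. The conductor-like model and SMD lie within 0.5 kcal/mol of each other in the barrier, for each solvent. Charges are IAO charges. The labelled atoms are C2, the carbon bearing the fluorinated ring, N6, the nitrogen, S4, the terminal sulfur, C9, the alkene carbon bearing the methylthio group, and C7, the methylene carbon; at them C2-C9 and S4-C7 form, C2-N6 drops to a double bond and C9-C7 drops to a single bond. Signs aside, the labelled atoms bear about as much charge at the transition state as at the reactant end of the path. In every 100 steps computed alike whose labelled atoms bear about as much charge, signs aside, at the transition state, acetonitrile in the conductor-like model lowers the barrier in 48, raises it in 17 and leaves it about the same in 35: this step belongs to the 17 with the higher barrier; in SMD acetonitrile raises this step's barrier.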